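Start with the drawing, `C[c:9]1[n:11][n:2][cH:10][n:1][n:4]1.COC(=O)[C:7](CO)=[CH2:5]>>COC(=O)[C@@:7]1(CO)[C@@H:10]2[N:2]=[N:11][C@@:9](C)([N:4]=[N:1]2)[CH2:5]1`, and read off which groups sit on the atoms that react. C9 carries a methyl group, with N4 and N11 beside it in the ring. C10 carries a single hydrogen, flanked by N1 and N2. On the other partner, C7 bears an ester group and a hydroxymethyl group, and C5 is a bare methylene end. The azine ring has six members, four nitrogens and two carbons. Which bonds must change? Two bonds form, C9-C5 and C10-C7. C5-C7 drops to a single bond, and you can see that N4-N1 and N11-N2 are drawn as double bonds in the product. The step drawn here, read from left to right, is a Diels-Alder reaction of an azine with an alkene.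

What would you expect if you had only these structures? The forecaster reasoned that the bare C10 would be easier to reach than the methyl-bearing C9. It concluded that C10-C7 should change before C9-C5. The forecaster judged that C9-C5 would complete on the same downhill slope, so the path should run in one stage. For the barrier, it thought the two partners would be a mediocre match, and it expected the methylene end to help. The forecaster reasoned that bond formation at the transition state should be moderate, so the transition state would be central.

Now walk along the path from the reactant end. What follows is electronic energy at B3LYP-D3(BJ)/def2-SVP in the gas phase wherever nothing else is named, with each barrier counted from the complex of the two partners. By bond order is meant the Wiberg bond order in the IAO basis. Keep your eye on C9-C5 and C10-C7: at 23% of the stretch of the path in which the bonds change the electronic energy at B3LYP-D3(BJ)/def2-SVP in the gas phase is 13.3 kcal/mol above the complex of the two partners, with C9-C5 at 2.43 Å (bond order 0.11), C10-C7 at 2.50 Å (0.09).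

Where does the transition state lie? The transition state comes at 56% of the stretch of the path in which the bonds change. On its position, the blind forecast that the transition state would be central holds: judged by how far the bond changes have come at the transition state, 41% on average (under 40% early, over 60% late), the transition state is central; the per cent of the stretch says where it lies on the way, which is another measure.

How high is that saddle point? The calculation gives a barrier of 20.1 kcal/mol in electronic energy above the complex of the two partners at ωB97M-V/def2-TZVP//B3LYP-D3(BJ)/def2-SVP in the gas phase. Beside it stands a barrier of 19.6 kcal/mol in electronic energy above the complex of the two partners at B3LYP-D3(BJ)/def2-SVP in the gas phase. The blind forecast of 18.0 kcal/mol for the barrier in electronic energy above the complex of the two partners at B3LYP-D3(BJ)/def2-SVP in the gas phase lies 1.6 kcal/mol under the calculated value and counts as a hit.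

Concerning the sequence, the blind forecast that C10-C7 would change before C9-C5 along the path has the numbers leaning against it: they put C9-C5 ahead, though not by enough on every measure for a firm call.

Then look again at C9-C5 and C10-C7: at 99% of the stretch of the path in which the bonds change the electronic energy at B3LYP-D3(BJ)/def2-SVP in the gas phase is 3.9 kcal/mol below the complex of the two partners, with C9-C5 at 1.62 Å (bond order 0.90), C10-C7 at 1.70 Å (0.83). The point at 99% of that stretch is not the path's end: its energy stands 5.6 kcal/mol above the minimum at the product end of the path. The step has a reaction energy of -9.5 kcal/mol in electronic energy between the minima at the two ends of the path at B3LYP-D3(BJ)/def2-SVP in the gas phase.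

And the shape of the path? The blind forecast that the path would run in one stage holds: along the path the bonds change in one stage. For steps of this kind the more reliable ωB97M-V/def2-TZVP puts the reaction energy about 6 kcal/mol lower than B3LYP-D3(BJ)/def2-SVP does, which would make it about -16 kcal/mol for this step.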